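Which bonds have to be made and broken in `C[C@H:8]1[C:5](F)=[CH:1][CH2:6][S:9]1(=O)=O>>C/[CH:8]=[C:5](/F)[CH:1]=[CH2:6].O=[S:9]=O`?

As drawn, from left to right, this step is a cheletropic loss of sulfur dioxide from a 3-sulfolene to a diene.

C8-S9 and C6-S9 break. No bond joins two atoms that were unbonded on the left. C8-C5 rises to a double bond, C1-C6 rises to a double bond, and C5-C1 drops to a single bond.

What are the molecules on each side? The reactant is a five-membered ring of one sulfur and four carbons. S9 carries two oxygens and links C8 to C6. The right side holds two molecules: an open-chain fluorinated diene, with C8, C5, C1 and C6 in a row, and sulfur dioxide, built on S9.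

What sits at the reacting atoms? C8 carries a methyl group and one hydrogen, and is drawn as a defined stereocentre. C5 bears the fluorine. C6 is a methylene group in the ring and a methylene end in the diene. The C8-C5 double bond is drawn with the methyl group and the fluorine on opposite sides.

By reaction energy is meant the difference between the separate, relaxed molecules of the two sides; one set of geometries, optimised at B3LYP-D3(BJ)/def2-SVP, serves both levels; all energies are electronic energies in the gas phase.

At M06-2X/def2-TZVP this step's reaction energy is 14.9 kcal/mol; at ωB97M-V/def2-TZVP it is 15.6 kcal/mol; the shift is +0.7 kcal/mol.

Among the 493 steps counted for this class, the shift has its median at +0.8 kcal/mol; +0.4 kcal/mol to +1.5 kcal/mol holds eight of ten; among those counted, this step lies inside that span.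

For a further step in this class, add 0.8 kcal/mol to its reaction energy at M06-2X/def2-TZVP to estimate the one at ωB97M-V/def2-TZVP, usually to within 0.7 kcal/mol, that span's farthest reach from its median; what the margin covers is the shift's spread among the counted steps, not the error of either level.

This step by the rule: 14.9 kcal/mol plus 0.8 kcal/mol comes to 15.7 kcal/mol, against 15.6 kcal/mol at ωB97M-V/def2-TZVP, a gap of 0.1 kcal/mol, inside the margin.

How often such an estimate holds was counted on some computed cases of the class; for further cases it may hold less often.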